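Take the bonds that have to be made and broken in `C[C:9]1=[C:3](Br)[CH2:8][CH:2]=[CH:11][CH2:7]1>>C[c:9]1[c:3](Br)[cH:8][cH:2][cH:11][cH:7]1.[H][H]`: which are new, and which are gone? As drawn, from left to right, this step is a loss of dihydrogen from a cyclohexa-1,4-diene to an arene. On the product side you find one new bond, H8-H7, and that bond is the whole of one product, dihydrogen. Gone are two bonds, C8-H8 and C7-H7. What does the left side hold? You are looking at one molecule, a six-membered carbon ring with its double bonds drawn at C3-C9 and C11-C2. Where do the two leaving hydrogens sit? H8 sits on C8, a ring carbon bonded to C3 and C2 that bears a second hydrogen; H7 sits on C7, bonded to C9 and C11, likewise with a second hydrogen. And the substituents? C3, next to C8, carries bromine; C9, next to C7, carries a methyl group. The other product is a benzene ring bearing the methyl group on C9 and the bromine on C3. All energies are electronic energies in the gas phase; reaction energies are differences between the separate, relaxed molecules of the two sides; the geometries come from B3LYP-D3(BJ)/def2-SVP and stay the same at both levels. For this step the calculation gives a reaction energy of -0.9 kcal/mol at B3LYP/def2-SVP and of 0.3 kcal/mol at B3LYP-D3(BJ)/def2-SVP: the reaction energy shifts by +1.2 kcal/mol; the reaction energy's sign turns between the two levels. In this class, with 117 steps counted, the median shift is +1.3 kcal/mol, with eight of ten between +1.2 kcal/mol and +1.9 kcal/mol; this step is among those counted and lies at the lower end of that span. On a further step of the class, its reaction energy at B3LYP/def2-SVP plus 1.3 kcal/mol stands for the one at B3LYP-D3(BJ)/def2-SVP, allowing 0.6 kcal/mol, as far as that span reaches from the median; the margin tells how well the one level can stand in for the other in this class, not how accurate either is. Worked on this step, -0.9 kcal/mol plus 1.3 kcal/mol makes 0.4 kcal/mol; the value computed at B3LYP-D3(BJ)/def2-SVP is 0.3 kcal/mol, a gap of 0.1 kcal/mol, inside the margin.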